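How high is the barrier of the step below, and which numbers can be quoted for it?

The step is `CNC(=O)/[CH:2]=[CH:8]/[CH2:7][O:3][C:4](N(C)C)=[CH2:5]>>CNC(=O)[C@@H:2]([CH2:5][C:4](N(C)C)=[O:3])[CH:8]=[CH2:7]`. C4 carries a dimethylamino group, is double-bonded to the methylene end C5 and is single-bonded to O3. O3 is joined to the methylene carbon C7, C7 is joined to C8, and C8 is double-bonded to C2, which bears the methylamide group. The bond C5-C2 forms and O3-C7 breaks. C4-O3 rises to a double bond, C7-C8 rises to a double bond, C5-C4 drops to a single bond, and C8-C2 drops to a single bond. As drawn, from left to right, this step is a Claisen-type [3,3]-sigmatropic rearrangement of an allyl vinyl or allyl aryl ether, sulfide or amine.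

The forecaster reasoned that the amide on C2 should accept the nucleophilic C5, a mistaken premise, since that amide makes C8, not C2, the electrophilic end of the alkene. It reasoned that the nitrogen on C4 should push electron density into C5. The forecaster concluded that the barrier should lie somewhat below that of an unsubstituted allyl vinyl ether. The forecaster argued that the new amide carbonyl and the terminal vinyl group should outweigh the lost carbon-carbon double bonds and ether link. It expected the step to release energy.

The level is ωB97M-V/def2-TZVP//B3LYP-D3(BJ)/def2-SVP in the gas phase, the energies are given in electronic energy and a barrier is counted from the reactant at its lowest located minimum, unless something else is named. The calculation finds a barrier of 26.7 kcal/mol in electronic energy above the reactant at its lowest located minimum at ωB97M-V/def2-TZVP//B3LYP-D3(BJ)/def2-SVP in the gas phase. The blind forecast of 24.0 kcal/mol for the barrier in electronic energy above the reactant at its lowest located minimum at ωB97M-V/def2-TZVP//B3LYP-D3(BJ)/def2-SVP in the gas phase proved 2.7 kcal/mol too low.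

The next kind of energy includes the zero-point term, and the step has a barrier of 25.7 kcal/mol in electronic energy with zero-point energy above the reactant at its lowest located minimum at ωB97M-V/def2-TZVP//B3LYP-D3(BJ)/def2-SVP in the gas phase. Going from electronic energy to electronic energy with zero-point energy at B3LYP-D3(BJ)/def2-SVP in the gas phase moves the barrier, counted from the reactant at its lowest located minimum, by 1.0 kcal/mol: the two values count as about the same.

The enthalpy of activation is the enthalpy of the transition state minus that of the reactant, and it holds the thermal energy and a pressure-volume term beside the zero-point term. For this kind of energy the saddle point stands at a barrier of 25.2 kcal/mol in enthalpy above the reactant at its lowest located minimum at ωB97M-V/def2-TZVP//B3LYP-D3(BJ)/def2-SVP in the gas phase. Going from electronic energy to enthalpy at B3LYP-D3(BJ)/def2-SVP in the gas phase lowers the barrier, counted from the reactant at its lowest located minimum, by 1.5 kcal/mol.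

Harmonic free energy places the step at a barrier of 27.0 kcal/mol in free energy (harmonic, 1 atm) above the reactant at its lowest located minimum at ωB97M-V/def2-TZVP//B3LYP-D3(BJ)/def2-SVP in the gas phase. Going from electronic energy to free energy (harmonic, 1 atm) at B3LYP-D3(BJ)/def2-SVP in the gas phase moves the barrier, counted from the reactant at its lowest located minimum, by 0.3 kcal/mol: the two values count as about the same. The treatment of low modes brings in a barrier of 26.5 kcal/mol in free energy (low modes after Grimme, 1 atm) above the reactant at its lowest located minimum at ωB97M-V/def2-TZVP//B3LYP-D3(BJ)/def2-SVP in the gas phase. The standard state comes last, with a barrier of 27.0 kcal/mol in free energy (harmonic, 1 M) above the reactant at its lowest located minimum at ωB97M-V/def2-TZVP//B3LYP-D3(BJ)/def2-SVP in the gas phase beside a barrier of 26.5 kcal/mol in free energy (low modes after Grimme, 1 M) above the reactant at its lowest located minimum at ωB97M-V/def2-TZVP//B3LYP-D3(BJ)/def2-SVP in the gas phase.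

The starting point of the count can change too, and the path itself offers a barrier of 23.6 kcal/mol in electronic energy above the minimum at the reactant end of the path at ωB97M-V/def2-TZVP//B3LYP-D3(BJ)/def2-SVP in the gas phase.

What remains is where the step leads. The path has a reaction energy that comes to -33.9 kcal/mol in electronic energy between the minima at the two ends of the path at ωB97M-V/def2-TZVP//B3LYP-D3(BJ)/def2-SVP in the gas phase. The geometry method has a reaction energy that comes to -34.0 kcal/mol in electronic energy between the minima at the two ends of the path at B3LYP-D3(BJ)/def2-SVP in the gas phase. The step shows a reaction energy that comes to -33.5 kcal/mol in electronic energy between the reactant and the product, each at its lowest located minimum at ωB97M-V/def2-TZVP//B3LYP-D3(BJ)/def2-SVP in the gas phase. The blind forecast of -22.0 kcal/mol for the reaction energy in electronic energy between the reactant and the product, each at its lowest located minimum at ωB97M-V/def2-TZVP//B3LYP-D3(BJ)/def2-SVP in the gas phase proved 11.5 kcal/mol too high.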